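`C[c:5]1[n:3][cH:2][cH:11][n:1][n:6]1.C/[CH:8]=[CH:4]/C(F)(F)F`

Two bonds have to be made here, C5-C8 and C11-C4, and no bond has to be broken outright. Here is the whole change on one line: `C[c:5]1[n:3][cH:2][cH:11][n:1][n:6]1.C/[CH:8]=[CH:4]/C(F)(F)F>>C[C@:5]12[N:3]=[CH:2][C@H:11]([N:1]=[N:6]1)[C@@H:4](C(F)(F)F)[C@@H:8]2C`. One partner is `C[c:5]1[n:3][cH:2][cH:11][n:1][n:6]1`, a six-membered ring of three carbons and three nitrogens. A methyl group stands on C5, and C2 and C11 each carry a hydrogen. The other partner, `C/[CH:8]=[CH:4]/C(F)(F)F`, has a methyl group on C8 and a trifluoromethyl group on C4, with a double bond between those two carbons.

Which atoms meet? C5 takes C8, and C11 takes C4. C5 and C11 stand opposite each other in the ring, so C8 and C4 span the ring as a new bridge. Now count the bridges in the product, `C[C@H:8]1[C@H:4](C(F)(F)F)[C@@H:11]2[CH:2]=[N:3][C@@:5]1(C)[N:6]=[N:1]2`. Three links of two atoms each run between C5 and C11: N3 and C2, N6 and N1, C8 and C4.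

What happens to the old bonds? C8-C4 drops to a single bond. C5-N6, N1-C11, C5-N3 and C2-C11 each drop to a single bond as well, while N6-N1 and N3-C2 each rise to a double bond. C5 ends up with four single bonds, to its methyl group, N3, N6 and C8. C11 ends up bonded to its hydrogen, C2, N1 and C4.

So what is open? Where on the path does the transition state lie? How high is it? How many stages does the path have? And do C5-C8 and C11-C4 change together or one after the other?

We need two conventions for the walk. For the energies, energies are given in electronic energy at B3LYP-D3(BJ)/def2-SVP in the gas phase, unless something else is named, and a barrier is counted from the complex of the two partners. Charges are IAO charges and bond orders are Wiberg bond orders in the IAO basis.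

Now start from the reactant end. What do you look at? You look at the two gaps between the partners, C5-C8 and C11-C4. In the calculation, 5% into the stretch of the path in which the bonds change, the electronic energy at B3LYP-D3(BJ)/def2-SVP in the gas phase stands at 12.9 kcal/mol above the complex of the two partners; C5-C8 is 2.66 Å long (bond order 0.05), C11-C4 is 2.58 Å long (0.06).

Walk on to the top of the pass. Where do you find it? The transition state lies at 54% of the stretch of the path in which the bonds change, and judged by how far the bond changes have come, the transition state is central. And how high is the pass? The calculation finds a barrier in electronic energy above the complex of the two partners at B3LYP-D3(BJ)/def2-SVP in the gas phase that comes to 26.0 kcal/mol. Beside it stands a barrier in electronic energy above the complex of the two partners at ωB97M-V/def2-TZVP//B3LYP-D3(BJ)/def2-SVP in the gas phase that comes to 28.0 kcal/mol.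

How many stages are there on this walk? The path has a single stage.

Now put the two new bonds side by side and take up the remaining question. C5-C8 is half changed at 61% of the stretch of the path in which the bonds change, and C11-C4 is half changed at 56% of that stretch.

Then follow the path on toward the product end, and look once more at the two new bonds. On the calculated path, 98% into the stretch of the path in which the bonds change, the electronic energy at B3LYP-D3(BJ)/def2-SVP in the gas phase stands at 1.4 kcal/mol above the complex of the two partners; C5-C8 is 1.73 Å long (bond order 0.85), C11-C4 is 1.63 Å long (0.90).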